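Here is the drawing that set the forecaster thinking of the pyridone at the very start: `CC(C)(C)O[C@@:4](Oc1ccccc1)([N@@H+:3]1CCCC[C@]1(C)c1nc2c(C(N)=O)cccc2[nH]1)[O-:7].[nH:9]1cccc[c:2]1=[O:11]>>c1(ccccc1)O[C@@:4](OC(C)(C)C)([OH:7])[N:3]1[C@@](c2[nH]c3cccc(C(=O)N)c3n2)(CCCC1)C.[OH:11][c:2]1[n:9]cccc1`.

As drawn, the step is a proton relay through 2-pyridone which converts a zwitterionic tetrahedral adduct into the neutral form.

Let us read the board together. C4 bears O7, N3, a tert-butoxy oxygen and a phenoxy oxygen. O7 carries the negative charge and N3 the positive one, and H3 sits on N3, a nitrogen of a six-membered ring. In the pyridone, H9 sits on the ring nitrogen N9, and O11 is double bonded to C2. On the right of the arrow, O7 bears the former H9 and O11 bears the former H3. Two bonds form, O7-H9 and H3-O11, and two break, N3-H3 and N9-H9.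

The forecaster thought of the pyridone as a shuttle that would work with both ends at once. It reasoned that separated charges would be very unstable in the gas phase. The forecaster expected that neutralising them would release much energy even after the pyridone paid for its tautomerisation. It judged that the two oxygens on C4 would only partly tame the strong base O7. The barrier should then be mainly the cost of reorganising the cyclic array and of moving two light atoms.

The same reading reached the geometry. The forecaster reasoned that O7 would be basic enough to stretch N9-H9 in the reactant. It expected H9 to be further along than H3 because the alkoxide should be the strongest driving force. At the transition state H9 should sit close to the middle between N9 and O7 and slightly nearer the nitrogen.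

Now we turn from the reasoning to the numbers.

The source of structures and energies is a neural network potential, OrbMol v2.

For the energies, gas-phase electronic energy is meant, measured from the path's first minimum; at the reactant end the molecules form one complex.

How high is the saddle point? The step has a barrier that comes to 8.0 kcal/mol. Only one starting conformer and arrangement of the partners was followed.

The blind guess of 3.0 kcal/mol for the barrier was 5.0 kcal/mol too low.

The step as drawn carries a reaction energy of 3.3 kcal/mol from the first minimum to the last, where the products lie together as one complex. At this level the step is uphill between these minima, so the guess that it would release much energy did not hold.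

Next we go to the board's geometry. Before we read the bonds, bond orders are Wiberg values, computed with GFN2-xTB.

Let us take H3 and its two neighbours. The reactant shows N3-H3 measuring 1.04 Å at the reactant end of the path, and the saddle point shows N3-H3 measuring 1.21 Å in the transition state. On the O11 side of H3, the saddle point has an H3-O11 distance of 1.31 Å at the saddle point, and the product has an H3-O11 distance of 1.00 Å at the path's end. The same picture gives an N3-H3 bond order of 0.52 at the saddle and an H3-O11 bond order of 0.35.

Away from the two hydrogens, the saddle point has a C4-O7 bond order of 1.08, an N3-C4 bond order of 0.86 and an O11-C2 bond order of 1.28.

Then comes H9, the hydrogen between N9 and O7. For this atom we read an N9-H9 bond order of 0.18 and an O7-H9 bond order of 0.68.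

We write its distances beside those values. On the nitrogen side, the reactant has an N9-H9 separation of 1.04 Å in the path's first minimum, and the saddle point has an N9-H9 length of 1.56 Å at the saddle.

The forecast of 1.22 Å for N9-H9 proved 0.34 Å too short.

On the oxygen side, the product has O7-H9 at 0.99 Å at the path's product end, and the saddle point has O7-H9 measuring 1.04 Å in the transition structure.

The forecast of 1.28 Å for O7-H9 proved 0.24 Å too long. The potential was built to copy ωB97M-V/def2-TZVPD. The energy of the saddle point was lowered by three tenths of a kcal/mol, to agree with DFT on steps of this kind. Zero-point energy is left out of the electronic energies, while a hydrogen moves in this step.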